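Let us begin with what stands on the board: two nitrile oxides, `[O-:7][N+:4]#[C:2]c1ccc(F)cc1` and `C[Si](C)(C)[C:2]#[N+:4][O-:7]`, each facing the same alkene, `[CH2:8]=[C:5](C)F`. In each dipole C2 is joined to N4, and N4 to O7. On the alkene, C5 carries a methyl group and a fluorine, while C8 is a bare methylene end. Two bonds form, C2-C8 and O7-C5, while C2-N4 drops from a triple to a double bond and C8-C5 drops to a single bond, so the product holds a five-membered ring. The one thing we change is the group on C2: a 4-fluorophenyl ring in one member, a trimethylsilyl group in the other. That group sits directly on an atom that gains a bond.

What would one say from these structures alone? The forecaster reasoned that the aryl ring would be conjugated with the dipole. It reasoned that part of this conjugation would have to go as the dipole bends. It thought the trimethylsilyl group would make bending at C2 cheaper. It thought that group would also be the stronger donor and would make C2 more nucleophilic toward C8. The forecaster expected the trimethylsilyl member to have the lower barrier, and it guessed a size for the gap.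

Energies are given in electronic energy at ωB97M-V/def2-TZVP//B3LYP-D3(BJ)/def2-SVP in the gas phase, unless something else is named, and a barrier is counted from the separated molecules. The blind forecast that the trimethylsilyl member would have the lower barrier does not hold: the barrier in electronic energy above the separated molecules at ωB97M-V/def2-TZVP//B3LYP-D3(BJ)/def2-SVP in the gas phase for the trimethylsilyl member, 20.4 kcal/mol, is higher than that for the 4-fluorophenyl member, 14.7 kcal/mol. On the spacing of the two barriers, the blind forecast of 2.0 kcal/mol for the gap by which the trimethylsilyl member would lie below the other, both barriers taken in electronic energy above the separated molecules at ωB97M-V/def2-TZVP//B3LYP-D3(BJ)/def2-SVP in the gas phase, came out 7.7 kcal/mol too large. Read from the 4-fluorophenyl member to the trimethylsilyl member, the barrier in electronic energy above the separated molecules at ωB97M-V/def2-TZVP//B3LYP-D3(BJ)/def2-SVP in the gas phase of the trimethylsilyl member lies 5.7 kcal/mol above that of the 4-fluorophenyl member.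

Now let us walk up to the two transition states. The bond orders are of Wiberg's kind, in the IAO basis, at B3LYP-D3(BJ)/def2-SVP. The group sits on C2. The bond to ask about next is C2-C8. The share of its change in bond order that C2-C8 has made at the transition state of the 4-fluorophenyl member, 29%, is smaller than that at the transition state of the trimethylsilyl member, 35%. At the other end of the dipole stands O7-C5. The two members are about the same in the share of its change in bond order that O7-C5 has made and the synchronicity, all at the transition state. Looking at both ends of the dipole, on average the two forming bonds stand at 24% of their change in bond order at the transition state of the 4-fluorophenyl member, and on average the two forming bonds stand at 29% of their change in bond order at the transition state of the trimethylsilyl member. The transition state is early in both members.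

Now we go on to where the step ends, at `C[C@@]1(F)CC(c2ccc(F)cc2)=NO1` and `C[C@@]1(F)CC([Si](C)(C)C)=NO1`. The reaction energy in electronic energy between the separate, relaxed molecules of the two sides at ωB97M-V/def2-TZVP//B3LYP-D3(BJ)/def2-SVP in the gas phase for the 4-fluorophenyl member, -58.1 kcal/mol, is lower than that for the trimethylsilyl member, -42.0 kcal/mol. We return to the barriers for a last look. The barrier in electronic energy above the separated molecules at B3LYP-D3(BJ)/def2-SVP in the gas phase for the 4-fluorophenyl member, 9.8 kcal/mol, is lower than that for the trimethylsilyl member, 15.6 kcal/mol.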